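`c1ccc([N+:7](=[CH2:1])[O-:3])cc1.C[CH:9]=[CH2:8]>>C[C@@H:9]1[CH2:1][N:7](c2ccccc2)[O:3][CH2:8]1`

`CC[N+:7](=[CH2:1])[O-:3].C[CH:9]=[CH2:8]>>CC[N:7]1[CH2:1][C@@H:9](C)[CH2:8][O:3]1`

As drawn, from left to right, either reaction is a 1,3-dipolar cycloaddition of a nitrone to an alkene.

The alkene stays the same in the phenyl member and the ethyl member: propene, with C8 as its bare methylene end and C9 as the carbon carrying the methyl group, joined by a double bond. The nitrone core stays the same as well: a methylene carbon, C1, double-bonded to N7, and O3 on N7, with a formal plus charge on N7 and a formal minus charge on O3. Two bonds form in each reaction: C1-C9 forms, and O3-C8 forms. The carbon end of the nitrone ends up on the alkene carbon that carries the methyl group, and the oxygen on the methylene end. No bond breaks in the drawing. The double bond C1-N7 drops to a single bond, and the double bond C9-C8 drops to a single bond. The one group that differs sits on N7: a phenyl ring in the phenyl member, an ethyl group in the ethyl member. N7 is an end of C1-N7 and stands directly next to C1 and O3, the two nitrone atoms that take the new bonds. Each product is a neutral five-membered ring, running C1, N7, O3, C8, C9, with the methyl group on C9 and the varied group on N7.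

One set of geometries, from B3LYP-D3(BJ)/def2-SVP, serves both levels; gaps of 1.0 kcal/mol or less are left uncalled; the barriers are given in electronic energy, in the gas phase; for either member a barrier is the height above the separated molecules. For the phenyl member the barrier at B3LYP/def2-SVP is 13.2 kcal/mol, for the ethyl member it is 16.4 kcal/mol; between the two lies a gap of 3.2 kcal/mol, the phenyl member being the lower. At B3LYP-D3(BJ)/def2-SVP the barrier is 5.4 kcal/mol for the phenyl member and 9.7 kcal/mol for the ethyl member; the gap is 4.3 kcal/mol, and the lower barrier is the phenyl member's. Set against B3LYP/def2-SVP, B3LYP-D3(BJ)/def2-SVP moves the phenyl member's barrier by -7.8 kcal/mol and the ethyl member's by -6.7 kcal/mol: the gap (the ethyl member's barrier less the phenyl member's) goes from +3.2 kcal/mol to +4.3 kcal/mol and so moves by 1.1 kcal/mol. Over 348 counted pairs, made of 443 reactions of this class, a barrier's move has a median size of 8.8 kcal/mol, a gap's move one of 0.5 kcal/mol, and eight of ten gaps move by no more than 0.9 kcal/mol; 245 of the pairs have a gap that is called at B3LYP/def2-SVP: at B3LYP-D3(BJ)/def2-SVP the order is kept in 228 of these, turned round in none and too close to call in 17; the class's count takes in this pair too. For a further pair of this class, take the gap at B3LYP/def2-SVP as the estimate of the gap at B3LYP-D3(BJ)/def2-SVP, usually to within 0.9 kcal/mol; a single barrier is another matter: its median move, 8.8 kcal/mol, is at least twice the gap's, 0.5 kcal/mol; how true either level is lies outside these numbers. For this pair the gap's move is 1.1 kcal/mol: beyond the 0.9 kcal/mol that covers eight cases of ten; the order of the two holds, with the phenyl member the lower at B3LYP/def2-SVP as at B3LYP-D3(BJ)/def2-SVP.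

How often such an estimate holds was counted on some computed cases of the class; for further cases it may hold less often.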